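Read the ring in `C[C:2]1=[N:9][CH:6]=[C:7](O)[CH2:8]1` atom by atom. It is a five-membered ring. C2 carries a methyl group and is double bonded to the ring nitrogen N9. N9 is joined by a single bond to C6, which bears one hydrogen and is double bonded to C7. C7 carries the hydroxyl group. C8 is a saturated methylene that links C7 back to C2.

Which bonds must change to reach `C[C-:2]=[N+:9]=[CH:6][C:7](O)=[CH2:8]`? C8-C2 breaks, and the ring opens into a chain. C8-C7 rises to a double bond, so C8 ends as a terminal methylene. C7-C6 drops to a single bond. C6-N9 rises to a double bond. As drawn, N9 then has a formal positive charge and C2 a formal negative one, with the methyl group still on C2. The reacting atoms form a ring of five atoms at the transition state.

What would one expect from the structures alone? The forecaster pictured a ring opening through one cyclic transition state with no intermediate, so the path should run without a pause. The forecaster reasoned that the open chain separates charge, and that a methyl group should do little for the negative carbon. It reasoned that the hydroxyl group on C7 would feed the vinyl part and would not help C2. The forecaster judged the step to be strongly uphill, so the saddle point should look like the open chain, with the breaking bond already long. The forecaster assumed that the reverse closure would need hardly any activation, so the barrier should lie close to the reaction energy. It thought that cleaving a carbon-carbon single bond without a good leaving group would be costly, and that the two substituents would change this little.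

Two conventions come before the numbers: energies are given in electronic energy at B3LYP-D3(BJ)/def2-SVP in the gas phase, unless something else is named, and a barrier is counted from the minimum at the reactant end of the path, and by bond order is meant the Wiberg bond order in the IAO basis.

Where does the breaking bond stand partway up the climb? In the calculation, at 26% of the stretch of the path in which the bonds change the electronic energy at B3LYP-D3(BJ)/def2-SVP in the gas phase is 33.7 kcal/mol above the minimum at the reactant end of the path, with C8-C2 at 1.94 Å (bond order 0.79).

Where is the top of the path? The transition state lies at 70% of the stretch of the path in which the bonds change. On the position of the saddle point, the blind forecast that the transition state would be late holds: judged by how far the bond changes have come, the transition state is late.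

How high is that top? The path's own level yields a 53.3 kcal/mol barrier in electronic energy above the minimum at the reactant end of the path at B3LYP-D3(BJ)/def2-SVP in the gas phase. A second level on the same geometries gives a 59.1 kcal/mol barrier in electronic energy above the minimum at the reactant end of the path at ωB97M-V/def2-TZVP//B3LYP-D3(BJ)/def2-SVP in the gas phase. The blind forecast of 52.0 kcal/mol for the barrier in electronic energy above the minimum at the reactant end of the path at B3LYP-D3(BJ)/def2-SVP in the gas phase was 1.3 kcal/mol too low, which counts as a hit.

What remains of the ring bond near the product end? There, at 97% of the stretch of the path in which the bonds change the electronic energy at B3LYP-D3(BJ)/def2-SVP in the gas phase is 50.3 kcal/mol above the minimum at the reactant end of the path, with C8-C2 at 2.78 Å (bond order 0.13).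

Does anything interrupt the course between the two ends? As for the form of the path, the blind forecast that the path would run in one stage holds: along the path the bonds change in one stage.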